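Two molecules on the page, and I begin with their frontier orbitals. Partner A is `CC(=O)c1ccc[c:4](=[O:7])[nH:8]1`, which bears C4, H8, O7 and N8, and partner B is `[OH2:9]`, which bears H9 and O9. Partner A has the HOMO of partner A at -6.6 eV at B3LYP-D3(BJ)/ma-def2-SVP (with p functions on hydrogen) and the LUMO of partner A at -2.7 eV at B3LYP-D3(BJ)/ma-def2-SVP (with p functions on hydrogen). Partner B has the HOMO of partner B at -8.8 eV at B3LYP-D3(BJ)/ma-def2-SVP (with p functions on hydrogen) and the LUMO of partner B at 1.2 eV at B3LYP-D3(BJ)/ma-def2-SVP (with p functions on hydrogen). Which filled orbital lies closest to which empty one? The gap from the HOMO of partner A to the LUMO of partner B at B3LYP-D3(BJ)/ma-def2-SVP (with p functions on hydrogen), 7.8 eV, is larger than the gap from the HOMO of partner B to the LUMO of partner A at B3LYP-D3(BJ)/ma-def2-SVP (with p functions on hydrogen), 6.2 eV.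

Now I write the step out: `CC(=O)c1ccc[c:4](=[O:7])[nH:8]1.[OH2:9]>>CC(=O)c1ccc[c:4]([OH:7])[n:8]1.[OH2:9]`. As drawn, from left to right, this step is a tautomerisation by a 1,3-proton shift over one relay molecule.

I read the bonds off the drawing. H8 sits on N8 at the start and on O9 at the end. H9 sits on O9 at the start and on O7 at the end. That gives two bonds that break, H8-N8 and O9-H9, and two that form, H8-O9 and O7-H9. C4-O7 drops to a single bond. The ring has six atoms. N8 stands between C4 and the ring carbon that bears the acetyl group, and O7 hangs on C4. The oxygen of the water gives up one hydrogen and takes up another, so it ends as water again.

I have two questions now. Do these changes run in one stage, or does an intermediate sit on the way? And what does the saddle point look like?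

The saddle point has a single imaginary frequency of 1602i cm-1. I go straight to its geometry. The optimised structure has lengths of 1.23 Å for H8-O9 and 1.21 Å for O7-H9 and 1.28 Å for H8-N8 and 1.22 Å for O9-H9 at the transition state. The breaking bonds start from H8-N8 measuring 1.03 Å at the reactant end of the path and O9-H9 measuring 0.99 Å. The forming bonds finish with H8-O9 measuring 0.99 Å at the product end of the path and O7-H9 measuring 0.99 Å.

Next I want the progress of each bond, and for that I need a scale. The charges are IAO charges and the bond orders are of Wiberg's kind, in the IAO basis, at B3LYP-D3(BJ)/ma-def2-SVP (with p functions on hydrogen). The four forming and breaking bonds have made 51% of their change in bond order on average at the transition state. At the transition state, O7-H9 and H8-O9 are about equally far along. Along the path O7-H9 and H8-O9 change together, and along the path O9-H9 and H8-N8 change together. The transition state is central, and the path has a single stage.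

Does either partner hand charge to the other at this point? I find a net charge of 0.01 e on partner A at the transition state and a net charge of -0.01 e on partner B at the transition state.

Now I turn to energy. What follows is free energy (harmonic, 1 atm) at M06-2X/def2-TZVP on geometries from B3LYP-D3(BJ)/ma-def2-SVP (with p functions on hydrogen) in a conductor-like polarizable continuum model of water wherever nothing else is named, with each barrier counted from the complex of the two partners; the geometries were optimised in that medium too. What does it cost to bend each partner into shape, and what comes back between them? The 29.2 kcal/mol of electronic energy to distort partner A, the 23.6 kcal/mol of electronic energy to distort partner B and the electronic interaction energy of -41.6 kcal/mol between them add up to the barrier of 11.2 kcal/mol in electronic energy above the separated molecules at B3LYP-D3(BJ)/ma-def2-SVP (with p functions on hydrogen) in a conductor-like polarizable continuum model of water.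

How high is the step itself? The climb comes out as a 10.5 kcal/mol barrier at M06-2X/def2-TZVP//B3LYP-D3(BJ)/ma-def2-SVP (with p functions on hydrogen) in a conductor-like polarizable continuum model of water, in free energy (harmonic, 1 atm), above the complex of the two partners. Where does it end? The step closes with a 1.0 kcal/mol reaction energy at M06-2X/def2-TZVP//B3LYP-D3(BJ)/ma-def2-SVP (with p functions on hydrogen) in a conductor-like polarizable continuum model of water, in free energy (harmonic, 1 atm), between the minima at the two ends of the path.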